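The bond to be made in `[OH+]=C(/[CH:7]=[CH:8]/F)/[CH:4]=[CH:2]/Cl>>OC1=[CH:4][C@H:2](Cl)[C@@H:8](F)[CH+:7]1` is C8-C2, between the carbon that bears fluorine and the carbon that bears chlorine. C8-C7 drops to a single bond. C4-C2 drops to a single bond as well, while the bond between C4 and the carbon that bears oxygen rises to a double bond. As drawn, from left to right, this step is a Nazarov cyclisation.

What changes between the two sides as drawn? On the left stands an open chain: a central carbon carries the oxygen with its positive charge and two two-carbon arms, one ending in C8 with fluorine, the other ending in C2 with chlorine. On the right the two arm ends are joined. The product holds a five-membered carbon ring. The positive charge, drawn on oxygen on the left, is drawn on C7 on the right, and the oxygen stands there as a neutral hydroxyl group.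

What does it cost to pass the saddle point between these two structures, and from which starting point is that cost read? Barriers are counted from the reactant at its lowest located minimum; unless something else is named they are given in electronic energy, in the gas phase, at ωB97M-V/def2-TZVP//B3LYP-D3(BJ)/def2-SVP. The climb to the saddle point comes to a barrier of 24.4 kcal/mol in electronic energy above the reactant at its lowest located minimum at ωB97M-V/def2-TZVP//B3LYP-D3(BJ)/def2-SVP in the gas phase.

Does the path begin at that same point? The minimum at the reactant end of the path is a starting point of its own. From it, the calculation finds a barrier of 21.8 kcal/mol in electronic energy above the minimum at the reactant end of the path at ωB97M-V/def2-TZVP//B3LYP-D3(BJ)/def2-SVP in the gas phase.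

How does the number for this saddle point stand at other levels, with the geometries left as they are? The barrier in electronic energy above the reactant at its lowest located minimum in the gas phase, always with the saddle point and the minima on both sides as optimised at B3LYP-D3(BJ)/def2-SVP, comes to 28.0 kcal/mol at B3LYP-D3(BJ)/def2-SVP, 26.5 kcal/mol at B3LYP-D3(BJ)/6-31G(d), 25.5 kcal/mol at M06-2X/6-31G(d) and 24.4 kcal/mol at ωB97M-V/def2-TZVP.

Set against the geometries' own level, what does each single change bring? Going from B3LYP-D3(BJ)/def2-SVP to B3LYP-D3(BJ)/6-31G(d)//B3LYP-D3(BJ)/def2-SVP, in electronic energy in the gas phase, lowers the barrier, counted from the reactant at its lowest located minimum, by 1.5 kcal/mol. Next, going from B3LYP-D3(BJ)/def2-SVP to M06-2X/6-31G(d)//B3LYP-D3(BJ)/def2-SVP, in electronic energy in the gas phase, lowers the barrier, counted from the reactant at its lowest located minimum, by 2.5 kcal/mol.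

Where does the step lead, once C8-C2 stands and the ring is closed? The closed ring stands at a reaction energy of 19.2 kcal/mol in electronic energy between the minima at the two ends of the path at B3LYP-D3(BJ)/def2-SVP in the gas phase. The same product stands at a reaction energy of 15.0 kcal/mol in electronic energy between the minima at the two ends of the path at ωB97M-V/def2-TZVP//B3LYP-D3(BJ)/def2-SVP in the gas phase.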